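`c1ccc(C[C@H:2]2[CH:3]=[CH:8][CH2:1]2)cc1>>c1ccc(C/[CH:2]=[CH:3]/[CH:8]=[CH2:1])cc1`

`NC(=O)[C@@H:2]1[CH:3]=[CH:8][CH2:1]1>>NC(=O)/[CH:2]=[CH:3]/[CH:8]=[CH2:1]`

Each of the two reactions drawn here, read from left to right, is an electrocyclic ring opening of a cyclobutene.

The benzyl member and the carbamoyl member share one frame: a four-membered carbon ring holding one double bond and carrying one substituent. In both, the ring atoms run C2, C3, C8, C1 and back to C2; C3 and C8 are the two alkene carbons, C1 is a methylene, and C2 is a ring carbon bearing one hydrogen and the substituent. The bond changes are common to the two reactions. The single bond C2-C1 breaks, and this opens the ring. C2-C3 rises to a double bond, C8-C1 rises to a double bond, and C3-C8 drops to a single bond. The one group that is changed stands on C2, an atom that loses its bond to C1 in the reaction: in the benzyl member it is a methylene carrying a phenyl ring, and in the carbamoyl member it is a carbonyl carbon carrying oxygen and an amino group. Each product is an open chain of four carbon atoms from C1 to C2, a conjugated diene with a terminal methylene at C1 and the group still on C2, drawn trans to C8 across C2-C3.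

For either member a barrier is the height above the reactant at its lowest located minimum; which barrier is the lower is said only for gaps over 1.0 kcal/mol; electronic energy and the gas phase hold for every barrier here; no structure is optimised anew for either level: the geometries are those of B3LYP-D3(BJ)/def2-SVP.

For the benzyl member the barrier at B3LYP-D3(BJ)/def2-SVP is 33.4 kcal/mol, for the carbamoyl member it is 31.7 kcal/mol; the carbamoyl member's is the lower by 1.7 kcal/mol.

At B3LYP-D3(BJ)/def2-TZVP the barrier is 31.2 kcal/mol for the benzyl member and 29.6 kcal/mol for the carbamoyl member, a gap of 1.6 kcal/mol with the carbamoyl member as the lower.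

The benzyl member's barrier moves by -2.2 kcal/mol from B3LYP-D3(BJ)/def2-SVP to B3LYP-D3(BJ)/def2-TZVP, the carbamoyl member's by -2.1 kcal/mol; the carbamoyl member's barrier less the benzyl member's makes a gap of -1.7 kcal/mol before the change and of -1.6 kcal/mol after, a move of 0.1 kcal/mol.

Over 177 counted pairs, made of 120 reactions of this class, barriers move by 2.2 kcal/mol in the median, gaps by 0.1 kcal/mol, each taken without its sign; in eight of ten pairs the gap moves by 0.4 kcal/mol at most; the order that is called at B3LYP-D3(BJ)/def2-SVP, in 110 pairs, stands at B3LYP-D3(BJ)/def2-TZVP in 98, is turned round in none and is too close to call in 12; this pair is one of those counted.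

Should a further pair of this class come up, the gap at B3LYP-D3(BJ)/def2-TZVP is estimated as the gap at B3LYP-D3(BJ)/def2-SVP, plus or minus 0.4 kcal/mol in eight cases of ten; a single barrier is another matter: its median move, 2.2 kcal/mol, is at least twice the gap's, 0.1 kcal/mol; these numbers leave aside how near either level comes to the truth.

For this pair the gap's move is 0.1 kcal/mol: within the 0.4 kcal/mol of eight in ten; the carbamoyl member has the lower barrier at B3LYP-D3(BJ)/def2-SVP and at B3LYP-D3(BJ)/def2-TZVP alike: the order holds.

How often such an estimate holds was counted on some computed cases of the class; for further cases it may hold less often.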